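A: Here is the step, `C[S:6][O:4][C@@H:7](c1cccc(F)c1)[C:1]#[CH:3]>>C[S@@:6]([CH:3]=[C:1]=[CH:7]c1cccc(F)c1)=[O:4]`. Which bonds have to change, and how high is the barrier?

B: One bond has to be made, C3-S6, and one has to be broken, C7-O4. Those two you can spot at once; the others take a slow walk along the left-hand structure, atom by atom. C3 is the end carbon of the alkyne and carries a hydrogen. C1 is its partner in the triple bond and bears no hydrogen. C1 is joined to C7, which bears one hydrogen, the ring with the fluorine, and O4. C7 is a stereocentre as drawn. O4 is joined by a single bond to S6, and S6 carries the methyl group. Read in that order, the atoms make an open chain: C3, C1, C7, O4, S6. Its two ends, C3 and S6, share no bond on the left, and the new bond links exactly these two.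

Now the right-hand structure. S6 is bonded to the methyl group, to C3 and to O4, and it is the stereocentre here, a sulfoxide sulfur. O4 begins with two single bonds, to C7 and S6, and ends bonded to S6 alone. O4-S6 rises to a double bond. C1-C7 rises to a double bond. C3-C1 drops to a double bond. The three carbons C3, C1 and C7 are now an allene, with two double bonds meeting at C1. C3 keeps its hydrogen and holds S6; C7 keeps its hydrogen and the ring. No hydrogen moves, and the methyl group and the ring pass through untouched. One molecule goes in and one isomer comes out. At the transition state the reacting atoms form a ring of five atoms, the five of that chain.

Energies are electronic, at B3LYP-D3(BJ)/def2-SVP; the barrier is counted from the minimum at the reactant end of the path; each number in a solvent rests on single points at the gas-phase geometries and is set against the gas phase; 0.5 kcal/mol or less counts as about the same. The calculation finds a barrier of 18.4 kcal/mol in the gas phase. In the conductor-like model acetonitrile lowers the barrier by 0.8 kcal/mol and toluene lowers it by 0.4 kcal/mol: the second counts as about the same as in the gas phase. In SMD acetonitrile lowers the barrier by 1.0 kcal/mol and toluene lowers it by 0.7 kcal/mol. For each solvent the two continuum models, the conductor-like one and SMD, give barriers within 0.5 kcal/mol of each other. The charges are IAO charges. The labelled atoms are C1, C3, C7, O4 and S6 as drawn, and at them C3-S6 forms, C7-O4 breaks, C1-C7 and O4-S6 rise to double bonds, and C3-C1 drops to a double bond. At the transition state the labelled atoms bear 0.42 e more charge, signs aside, than at the reactant end of the path. Of every 100 of the 2,962 steps computed alike whose labelled atoms bear over 0.10 e more charge, signs aside, at the transition state, acetonitrile in the conductor-like model lowers the barrier in 71, leaves it about the same in 20 and raises it in 9: this step is one of the 71 with the lower barrier; in SMD acetonitrile lowers this step's barrier.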